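A: What the forecaster could see: the drawn reactant `C[NH:5][CH:2](N)[NH:1][CH2:6]C`, the two products `[H]/[N:1]=[CH:2]\N` and `C[NH:5][CH2:6]C`, and the list of bonds that change. What stayed hidden was every number of the calculation.

B: Read the structures for me.

A: In the reactant C2 carries three nitrogen atoms. N1 bears the ethyl group through C6, and N5 bears a methyl group. In the products C6 is bonded to N5. So C6-N5 forms, C6-N1 breaks and C2-N5 breaks, and C2-N1 rises to a double bond.

B: And the four labelled atoms close a ring of four at the saddle point. What did the forecaster make of that?

A: The forecaster pictured the methylene carbon bound in part to both nitrogen atoms at once. It reasoned that overlap across so small a ring would be poor. The forecaster thought that the amino group left on the central carbon should ease the cost somewhat. The lone pair of the receiving nitrogen was expected to help as well. A high barrier was still expected.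

B: And the look of the transition state?

A: The forecaster assumed that the two sides would differ little in energy, so it expected a central transition state. Both bonds to the migrating carbon should then be stretched to a like extent, and the forming one was expected to be the slightly longer of the two.

B: Then the geometry. What does the calculation give around C6?

A: The saddle point shows 2.13 Å for C6-N5 and 2.37 Å for C6-N1 and 1.51 Å for C2-N5 at the transition state. On the two contacts of the migrating carbon: C6-N1 at the transition state, 2.37 Å, is longer than C6-N5, 2.13 Å.

B: Lengths are one thing. How far has each bond changed?

A: A word on definitions comes here: charges are IAO charges and bond orders are Wiberg bond orders in the IAO basis, at B3LYP-D3(BJ)/def2-SVP on the data set's geometries. On the three bonds in turn: C6-N5 has made 40% of its change in bond order at the transition state, C6-N1 has made 57% of its change in bond order, and C2-N5 has made 14% of its change in bond order.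

B: And across all three?

A: The calculation gives an average: on average the three forming and breaking bonds stand at 37% of their change in bond order. It also gives a synchronicity of 0.69 at the transition state.

B: Now the energies. Which convention?

A: For the energies, what follows is electronic energy at B3LYP-D3/TZVP in the gas phase wherever nothing else is named, with each barrier counted from the reactant as the data set optimised it on its own. Bond orders and charges are ours, at B3LYP-D3(BJ)/def2-SVP on the geometries of the RGD1 data set; the energies are that set's own, at B3LYP-D3/TZVP; the set assigned the saddle point to this reaction with a trained classifier, and it reports no path followed from it at a DFT level. The calculation gives a barrier in electronic energy at B3LYP-D3/TZVP in the gas phase (above the reactant as the data set optimised it on its own) that comes to 81.5 kcal/mol.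

B: And the two sides against each other?

A: The calculation gives a reaction energy of 6.8 kcal/mol in electronic energy at B3LYP-D3/TZVP in the gas phase (between the molecules of the two sides, each as the data set optimised it on its own). For the way back it gives a 74.7 kcal/mol reverse barrier in electronic energy at B3LYP-D3/TZVP in the gas phase (above the separate products, each as the data set optimised it on its own). At this level, the separate products lie further above the reactant than the forecaster assumed.

B: Then item by item. The barrier?

A: On the barrier: the blind forecast of 60.0 kcal/mol for the barrier in electronic energy at B3LYP-D3/TZVP in the gas phase (above the reactant as the data set optimised it on its own) came out 21.5 kcal/mol too low.

B: The place of the transition state?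

A: On its position: the blind forecast that the transition state would be central does not hold: the transition state is early.

B: The forming bond?

A: On C6-N5: the blind forecast of 2.12 Å for C6-N5 at the transition state came out 0.01 Å too short, which counts as a hit.

B: And the breaking one?

A: On C6-N1: the forecast of 2.05 Å for C6-N1 came out 0.32 Å too short.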